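Drawn step, for later: `C[N+:9](=[CH2:8])[N-:1]C(=O)C(F)(F)F.CC(=O)[C:6](C)=[CH2:3]>>CC(=O)[C@@:6]1(C)[CH2:8][N:9](C)[N:1](C(=O)C(F)(F)F)[CH2:3]1`. N9 carries a methyl group and the formal plus charge, and it sits between C8, a bare methylene end, and N1, which has the formal minus charge and bears the trifluoroacetyl group. On the alkene, C6 carries a methyl group and the acetyl group, while C3 is a bare methylene end.

The step drawn here, read from left to right, is a 1,3-dipolar cycloaddition of an azomethine imine to an alkene.

Two bonds form, C8-C6 and N1-C3, while C8-N9 drops to a single bond and C6-C3 drops to a single bond. The product holds a five-membered ring with its two nitrogens adjacent.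

From the structures one would expect a strongly exothermic step, with two pi bonds traded for two sigma bonds. The forecaster reasoned that the trifluoroacetyl group on N1 would give up its delocalization in the dipole, and that the ketone on C6 would give up its conjugation with the alkene. Both losses should trim the gain, and the new quaternary carbon at C6 should moderate it further. On the barrier, the forecaster mistook C8 for the nucleophilic end of the dipole, which in an azomethine imine is the terminal nitrogen, N1, and reasoned that C3 was the electrophilic alkene carbon. The forecaster thought that pairing C8 with C6 would put the new bond at the less electrophilic carbon. The methyl and acetyl groups on C6 should then raise the barrier over that of a partner lacking them.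

Convention first: energies are given in electronic energy at ωB97M-V/def2-TZVP//B3LYP-D3(BJ)/def2-SVP in the gas phase and a barrier is counted from the separated molecules, unless something else is named. The calculation arrives at a barrier of 8.4 kcal/mol above the separated molecules, in electronic energy at ωB97M-V/def2-TZVP//B3LYP-D3(BJ)/def2-SVP in the gas phase.

The blind forecast of 14.0 kcal/mol for the barrier in electronic energy above the separated molecules at ωB97M-V/def2-TZVP//B3LYP-D3(BJ)/def2-SVP in the gas phase was 5.6 kcal/mol too high.

Next in line is a barrier of 9.9 kcal/mol above the separated molecules, in electronic energy with zero-point energy at ωB97M-V/def2-TZVP//B3LYP-D3(BJ)/def2-SVP in the gas phase. The enthalpy of activation is the enthalpy of the saddle point minus that of the starting molecules: zero-point energy plus thermal corrections on top of the electronic energy. For this step that means a barrier of 9.3 kcal/mol above the separated molecules, in enthalpy at ωB97M-V/def2-TZVP//B3LYP-D3(BJ)/def2-SVP in the gas phase. Then comes a barrier of 24.3 kcal/mol above the separated molecules, in free energy (harmonic, 1 atm) at ωB97M-V/def2-TZVP//B3LYP-D3(BJ)/def2-SVP in the gas phase. The low-mode treatment leaves a barrier of 24.5 kcal/mol above the separated molecules, in free energy (low modes after Grimme, 1 atm) at ωB97M-V/def2-TZVP//B3LYP-D3(BJ)/def2-SVP in the gas phase. For the standard state, the harmonic treatment arrives at a barrier of 22.4 kcal/mol above the separated molecules, in free energy (harmonic, 1 M) at ωB97M-V/def2-TZVP//B3LYP-D3(BJ)/def2-SVP in the gas phase. The low-mode treatment arrives at a barrier of 22.6 kcal/mol above the separated molecules, in free energy (low modes after Grimme, 1 M) at ωB97M-V/def2-TZVP//B3LYP-D3(BJ)/def2-SVP in the gas phase.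

Now the zero of the count. The minimum at the reactant end of the path is a starting point of its own. From there the calculation has a barrier of 9.4 kcal/mol above the complex of the two partners, in electronic energy at ωB97M-V/def2-TZVP//B3LYP-D3(BJ)/def2-SVP in the gas phase. The same start also carries a barrier of 11.7 kcal/mol above the complex of the two partners, in free energy (low modes after Grimme, 1 M) at ωB97M-V/def2-TZVP//B3LYP-D3(BJ)/def2-SVP in the gas phase.

Now where the step leads. The path ends at a -37.9 kcal/mol reaction energy between the minima at the two ends of the path, in electronic energy at ωB97M-V/def2-TZVP//B3LYP-D3(BJ)/def2-SVP in the gas phase. The geometry method returns a -33.0 kcal/mol reaction energy between the minima at the two ends of the path, in electronic energy at B3LYP-D3(BJ)/def2-SVP in the gas phase. The separated molecules give a -43.0 kcal/mol reaction energy between the separate, relaxed molecules of the two sides, in electronic energy at ωB97M-V/def2-TZVP//B3LYP-D3(BJ)/def2-SVP in the gas phase.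

The blind forecast of -36.0 kcal/mol for the reaction energy in electronic energy between the separate, relaxed molecules of the two sides at ωB97M-V/def2-TZVP//B3LYP-D3(BJ)/def2-SVP in the gas phase was 7.0 kcal/mol too high.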